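`C[C:1](=[O:2])[CH:4]=[C:5]=[O:10].C[C:7](c1cc(F)cc(F)c1)=[O:6]>>C[C:1]1=[CH:4][C:5](=[O:10])[O:6][C@@:7](C)(c2cc(F)cc(F)c2)[O:2]1`

`C[C:1](=[O:2])[CH:4]=[C:5]=[O:10].C[C:7](c1cccc(C(F)(F)F)c1)=[O:6]>>C[C:1]1=[CH:4][C:5](=[O:10])[O:6][C@:7](C)(c2cccc(C(F)(F)F)c2)[O:2]1`

One class holds both reactions shown: taken from left to right as drawn, either one is a [4+2] cycloaddition of an alpha-oxoketene with a carbonyl compound to a 1,3-dioxin-4-one.

The 3,5-difluorophenyl member and the 3-(trifluoromethyl)phenyl member share the alpha-oxoketene on the left-hand side: carbonyl carbon C1 with its oxygen O2, then C4, then the ketene end C5 with O10. Beside it, in both, stands a ketone with carbonyl carbon C7 and oxygen O6. The right-hand side of each is one molecule with a six-membered ring. Going round it: C1, C4, C5, O6, C7, O2. Two new bonds close that ring, O2-C7 and C5-O6. No atom leaves, and no connection between atoms is lost; what goes is double-bond character. O2-C1 drops to a single bond. C4-C5 drops to a single bond. C7-O6 drops to a single bond. C1-C4 rises to a double bond.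

The one changed group is the aryl group on C7: 3,5-difluorophenyl in the 3,5-difluorophenyl member, 3-(trifluoromethyl)phenyl in the 3-(trifluoromethyl)phenyl member. On the left-hand side it sits on the carbonyl carbon C7 of the ketone; on the right-hand side it sits on the ring atom C7, between O2 and O6. On both sides, then, it is bonded directly to an atom whose bonds change. The two fluorines of the one member and the trifluoromethyl group of the other stand further off, on the phenyl ring, meta to the ring carbon bonded to C7.

Two reaction energies within 1.0 kcal/mol of each other are too close to call; otherwise the more negative one is named as the lower; the structures of reactants and products were optimised once, at B3LYP-D3(BJ)/def2-SVP, and both levels use them; the four reaction energies are electronic energies, computed for the gas phase; a reaction energy is, for both members, the difference between the separate, relaxed molecules of the two sides, left-hand side subtracted from right-hand side.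

The reaction energies at B3LYP-D3(BJ)/def2-SVP are -26.9 kcal/mol (the 3,5-difluorophenyl member) and -29.4 kcal/mol (the 3-(trifluoromethyl)phenyl member); the two differ by 2.5 kcal/mol, with the 3-(trifluoromethyl)phenyl member the lower.

Taken at ωB97M-V/def2-TZVP, the reaction energy is -26.3 kcal/mol in the 3,5-difluorophenyl member's case and -29.0 kcal/mol in the 3-(trifluoromethyl)phenyl member's; the difference comes to 2.7 kcal/mol, and the lower value belongs to the 3-(trifluoromethyl)phenyl member.

The difference, the 3-(trifluoromethyl)phenyl member's reaction energy less the 3,5-difluorophenyl member's, is itself a reaction energy: that of a formal exchange, the 3-(trifluoromethyl)phenyl member's reaction run forwards and the 3,5-difluorophenyl member's run backwards.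

The 3,5-difluorophenyl member's reaction energy shifts by +0.6 kcal/mol between B3LYP-D3(BJ)/def2-SVP and ωB97M-V/def2-TZVP; the 3-(trifluoromethyl)phenyl member's shifts by +0.4 kcal/mol; the difference reads -2.5 kcal/mol at B3LYP-D3(BJ)/def2-SVP and -2.7 kcal/mol at ωB97M-V/def2-TZVP and so changes by 0.2 kcal/mol.

From 468 reactions of this class 824 pairs were formed and counted: by size, reaction energies shift by 1.3 kcal/mol in the median and differences change by 0.6 kcal/mol; eight in ten differences change by no more than 1.4 kcal/mol; 551 pairs can be ranked at B3LYP-D3(BJ)/def2-SVP, and at ωB97M-V/def2-TZVP the ranking is unchanged in 472, reversed in 1 and lost, as too close, in 78; this pair was itself counted.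

Given a further pair from this class, the difference at B3LYP-D3(BJ)/def2-SVP serves as the estimate at ωB97M-V/def2-TZVP, to within 1.4 kcal/mol eight times out of ten; the lower member stays the lower in 472 of 551 pairs that can be ranked; the 0.6 kcal/mol of a difference compares with 1.3 kcal/mol for a reaction energy on its own: at least double; whether either level is right in itself, these counts do not say.

Held against that rule, this pair's difference changes by 0.2 kcal/mol, within the rule's 1.4 kcal/mol; and the 3-(trifluoromethyl)phenyl member keeps the lower reaction energy from B3LYP-D3(BJ)/def2-SVP to ωB97M-V/def2-TZVP.

How often such an estimate holds was counted on some computed cases of the class; for further cases it may hold less often.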